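Notes to self on this step. Start with the groups at the reacting atoms. In `C[C:6](C)=[S+:8][O-:7]`, C6 carries two methyl groups and a double bond to S8; S8 has a formal positive charge and is bonded to O7, which has a formal negative charge. In `N#Cc1cccc([C:9]#[CH:4])c1`, C9 and C4 are the two ends of a terminal triple bond: C9 carries a benzene ring with a cyano group meta to the alkyne, and C4 carries one hydrogen. The whole step as drawn: `C[C:6](C)=[S+:8][O-:7].N#Cc1cccc([C:9]#[CH:4])c1>>C[C:6]1(C)[S:8][O:7][C:9](c2cccc(C#N)c2)=[CH:4]1`. The step drawn here, read from left to right, is a 1,3-dipolar cycloaddition of a sulfine (a thiocarbonyl oxide) to an alkyne.

Two bonds form here. C6-C4 joins the dimethyl carbon of one molecule to the hydrogen-bearing alkyne end of the other, and O7-C9 joins the oxygen to the alkyne end that bears the benzene ring. C6-S8 drops to a single bond, and C4-C9 drops to a double bond. The product `C[C:6]1(C)[CH:4]=[C:9](c2cccc(C#N)c2)[O:7][S:8]1` is a five-membered ring made of C6, S8, O7, C9 and C4, in that sequence. In it, S8 has two single bonds, one to C6 and one to O7, and neither S8 nor O7 carries a formal charge. C6 now has four single bonds: to its two methyl groups, to S8 and to C4. At the saddle point the reacting atoms form a ring of five atoms.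

Every structure stays as optimised in the gas phase; a solvent model changes the energy alone; every barrier here is an electronic energy at B3LYP-D3(BJ)/def2-SVP; a barrier is counted from the separated molecules. For this step a barrier of 12.6 kcal/mol in the gas phase stands beside one of 13.8 kcal/mol in a conductor-like polarizable continuum model of toluene, and the shift is +1.2 kcal/mol. Looking at all 695 counted steps of this class, the shifts centre on a median of +1.7 kcal/mol, with eight of ten inside +0.9 kcal/mol to +2.3 kcal/mol; this step, itself counted, lies within that span. For a further step that belongs to this class, add 1.7 kcal/mol to the value in the gas phase, and the result estimates that step's barrier in the conductor-like model of toluene, plus or minus 0.8 kcal/mol, the farthest that the span runs from its median; the margin speaks of the shift alone and leaves open whether the continuum model is right. Carried out on this step, the rule gives 12.6 kcal/mol plus 1.7 kcal/mol, that is 14.3 kcal/mol; the calculation in the conductor-like model of toluene gives 13.8 kcal/mol; the two lie 0.5 kcal/mol apart, inside the margin; had nothing been added, 1.2 kcal/mol would lie between the two. The def2-SVP basis is too small for the bonds of oxidised sulfur. With the geometries unchanged, a better level, ωB97M-V/def2-TZVP, gives this step a gas-phase barrier of 23.1 kcal/mol.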